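`C=CC[N+:5](=[CH2:8])[O-:3].C/[CH:6]=[CH:9]/C`

On seeing the structures, the forecaster thought of a three-atom unit adding across an alkene to close a ring. The oxygen O3, the nitrogen N5 and the methylene carbon C8 stand in a row in one molecule, and the double bond C6-C9 stands in the other. Partner A is `C=CC[N+:5](=[CH2:8])[O-:3]`, which bears O3, N5 and C8, and partner B is `C/[CH:6]=[CH:9]/C`, which bears C6 and C9. The whole change is `C=CC[N+:5](=[CH2:8])[O-:3].C/[CH:6]=[CH:9]/C>>C=CC[N:5]1[CH2:8][C@@H:6](C)[C@H:9](C)[O:3]1`. In the drawn structures C8-C6 forms and O3-C9 forms, and the product is a ring of five atoms that carries the two methyl groups on neighbouring carbons.

How long would the new bonds be at the saddle point? The forecaster reasoned that C8 bears only hydrogens and would therefore be open to approach. It reasoned that the oxygen end carries the negative charge and should be the poorer partner for a plain alkene. The carbon-oxygen contact was expected to be the longer of the two for that reason.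

How high would the barrier be? The forecaster judged that the alkene has no activating group and that the reaction should not be strongly polarised. It thought that the two methyl groups would change the barrier only slightly, and it guessed a value usual for additions of this kind.

Where on the way would the saddle point lie? The forecaster argued that ring formation should release energy and that the barrier should stay moderate. It expected the bond orders of the new bonds to be below the midpoint, and its final guess was a central transition state.

Now the geometry. The reacting atoms form a ring of five atoms at the transition state, and the optimised structure has C8-C6 measuring 2.14 Å at the transition state. The forecast of 2.20 Å for C8-C6 came out 0.06 Å too long, which counts as a hit.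

The other new contact is that of the oxygen. Here the calculation finds O3-C9 measuring 2.17 Å. For this bond, the forecast of 2.30 Å for O3-C9 came out 0.13 Å too long, which counts as a hit.

The next question is one of energy, and a convention is needed: what follows is electronic energy at ωB97M-V/def2-TZVP on geometries from B3LYP-D3(BJ)/def2-SVP in the gas phase wherever nothing else is named, with each barrier counted from the complex of the two partners. The climb to the saddle point comes out as a 17.6 kcal/mol barrier in electronic energy above the complex of the two partners at ωB97M-V/def2-TZVP//B3LYP-D3(BJ)/def2-SVP in the gas phase. On the height, the blind forecast of 14.0 kcal/mol for the barrier in electronic energy above the complex of the two partners at ωB97M-V/def2-TZVP//B3LYP-D3(BJ)/def2-SVP in the gas phase came out 3.6 kcal/mol too low. Beyond the saddle point the path ends in the ring, with a reaction energy in electronic energy between the minima at the two ends of the path at ωB97M-V/def2-TZVP//B3LYP-D3(BJ)/def2-SVP in the gas phase that comes to -31.2 kcal/mol.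

How far have the bonds come at the top? A word on the measure: charges are IAO charges and bond orders are Wiberg bond orders in the IAO basis, at B3LYP-D3(BJ)/def2-SVP. C8-C6 stands at 42% of its change in bond order at the transition state, and O3-C9 stands at 34% of its change in bond order. On average the two forming bonds stand at 38% of their change in bond order. Along the path the bonds change in one stage. As to the place of the saddle point, the blind forecast that the transition state would be central does not hold: the transition state is early.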